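`Clc1ccccc1[C:1]1=[C:10](Cl)[C:7](=[O:4])[C:6](=[O:8])[O:2]1>>[O+:8]#[C-:6].Clc1ccccc1[C:1](=[O:2])[C:10](Cl)=[C:7]=[O:4]`

`Fc1ccc([C:1]2=[C:10](Cl)[C:7](=[O:4])[C:6](=[O:8])[O:2]2)cc1>>[O+:8]#[C-:6].Fc1ccc([C:1](=[O:2])[C:10](Cl)=[C:7]=[O:4])cc1`

Each of the two reactions drawn here, read from left to right, is a loss of carbon monoxide from a furan-2,3-dione to an alpha-oxoketene.

In the 2-chlorophenyl member and the 4-fluorophenyl member alike, the reactant is a five-membered ring of four carbon atoms and one oxygen atom. Going round it from the ring oxygen O2, one meets C1, which carries the aryl group; C10, which carries a chlorine and is double-bonded to C1; C7, a ketone carbon bearing O4; and C6, a carbonyl carbon bearing O8 and bonded back to O2. In both members two bonds break, O2-C6 and C6-C7, and these are the two ring bonds of C6. C6 departs with O8 as carbon monoxide, C6-O8 rises to a triple bond, and the ring opens to a chain. O2-C1 rises to a double bond, and C1 becomes a ketone carbon. C10-C1 drops to a single bond. C7-C10 rises to a double bond, and C10, C7 and O4 make up the ketene unit, with the chlorine on C10. The one change between the members lies in the aryl group on C1. The 2-chlorophenyl member, drawn at the start, has a chlorine on the ring carbon next to the one bonded to C1; the 4-fluorophenyl member has a fluorine on the ring carbon opposite that one. The aryl group stands on C1, an atom that is an end of neither breaking bond, though two of its own bonds change order. C1 is bonded to O2, an end of O2-C6.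

Each structure is the one optimised at B3LYP-D3(BJ)/def2-SVP, whatever the level of its energy; the kind of energy and the medium stay the same throughout: electronic energy, in the gas phase; no lower barrier is named where the two lie within 1.0 kcal/mol; for either member a barrier is the height above the reactant at its lowest located minimum.

For the 2-chlorophenyl member the barrier at B3LYP-D3(BJ)/def2-SVP is 31.3 kcal/mol, for the 4-fluorophenyl member it is 35.4 kcal/mol: the two lie 4.1 kcal/mol apart, and the 2-chlorophenyl member has the lower barrier.

The 2-chlorophenyl member's barrier stands at 27.8 kcal/mol and the 4-fluorophenyl member's at 31.7 kcal/mol at B3LYP-D3(BJ)/def2-TZVP; the 2-chlorophenyl member's is the lower by 3.9 kcal/mol.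

From B3LYP-D3(BJ)/def2-SVP to B3LYP-D3(BJ)/def2-TZVP the 2-chlorophenyl member's barrier moves by -3.5 kcal/mol and the 4-fluorophenyl member's by -3.7 kcal/mol; the 4-fluorophenyl member's barrier less the 2-chlorophenyl member's makes a gap of +4.1 kcal/mol before the change and of +3.9 kcal/mol after, a move of 0.2 kcal/mol.

Over 345 counted pairs, made of 238 reactions of this class, a gap moves by 0.2 kcal/mol in the median where a barrier moves by 3.4 kcal/mol (sizes alone), and by 0.7 kcal/mol or less in eight pairs of ten; where the gap is called at B3LYP-D3(BJ)/def2-SVP, in 196 pairs, the order holds at B3LYP-D3(BJ)/def2-TZVP in 179, turns in none and is too close to call in 17; this pair is one of those counted.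

Should a further pair of this class come up, the gap at B3LYP-D3(BJ)/def2-TZVP is estimated as the gap at B3LYP-D3(BJ)/def2-SVP, plus or minus 0.7 kcal/mol in eight cases of ten; a single barrier is another matter: its median move, 3.4 kcal/mol, is at least twice the gap's, 0.2 kcal/mol; the 0.7 kcal/mol comes from the spread of the gaps' moves and says nothing of the error of either level.

For this pair the gap's move is 0.2 kcal/mol: within the 0.7 kcal/mol that covers eight cases of ten; and the order stands: the lower barrier is the 2-chlorophenyl member's at B3LYP-D3(BJ)/def2-SVP and at B3LYP-D3(BJ)/def2-TZVP.

How often such an estimate holds was counted on some computed cases of the class; for further cases it may hold less often.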